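Start with what you can read off the drawing: `COC[CH2:9][OH:3].C/[N:8]=[CH:7]/CCC#N>>COC[CH:9]=[O:3].C[NH:8][CH2:7]CCC#N`. In the alcohol, C9 carries the oxygen O3 and the hydrogen H9, H3 sits on O3, and the neighbouring carbon of C9 bears a methoxy group. In the imine, N8 carries a methyl group, and C7 carries a chain of two methylene carbons that ends in a cyano group. What must change? H9-C7 and H3-N8 form, while H9-C9 and O3-H3 break. C9-O3 rises to a double bond, and C7-N8 drops to a single bond.

As drawn, from left to right, this step is an uncatalysed transfer of two hydrogens from an alcohol to an imine.

What would you expect from these structures alone? The forecaster reasoned that the two hydrogens would differ in character. H3 should travel from O3 to N8 as a proton, and that motion should cost little. H9 should travel from C9 to C7 as a hydride, and that should be the expensive part. The cyano group should pull only weakly on C7, and the methoxy group should be too remote to assist at C9. The forecaster expected a high barrier, with no metal, no acid and no strongly polarising group present. The proton should be the easy hydrogen, so O3-H3 should change before H9-C7. The forecaster pictured one saddle point with two stages in it, proton transfer and then hydride transfer. The forecaster expected that transition state to be central.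

Now to the calculation, and to its conventions: unless something else is named, an energy here is an electronic energy at B3LYP-D3(BJ)/def2-SVP in the gas phase and a barrier is counted from the complex of the two partners. In the same way, by bond order is meant the Wiberg bond order in the IAO basis, by charge the IAO charge.

Follow H9 and H3 along the path: the point at 25% of the stretch of the path in which the bonds change has an electronic energy at B3LYP-D3(BJ)/def2-SVP in the gas phase of 16.7 kcal/mol above the complex of the two partners, with 1.80 Å for H9-C7 (bond order 0.08), 1.50 Å for H3-N8 (0.21), 1.12 Å for H9-C9 (0.85), 1.01 Å for O3-H3 (0.67).

Where does the transition state lie? The transition state lies at 50% of the stretch of the path in which the bonds change. The blind forecast that the transition state would be central holds: early or late is judged here by the bond orders: on average the four forming and breaking bonds have come 52% of their way at the transition state (early under 40%, late over 60%), which makes it central; the place on the way, in per cent of the stretch, is a second measure.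

How high is it? The calculation gives a 36.0 kcal/mol barrier at ωB97M-V/def2-TZVP//B3LYP-D3(BJ)/def2-SVP in the gas phase, in electronic energy, above the complex of the two partners. Beside it stands a 29.0 kcal/mol barrier at B3LYP-D3(BJ)/def2-SVP in the gas phase, in electronic energy, above the complex of the two partners. The blind forecast of 38.0 kcal/mol for the barrier in electronic energy above the complex of the two partners at B3LYP-D3(BJ)/def2-SVP in the gas phase proved 9.0 kcal/mol too high.

Do the bonds change together or one after the other? The blind forecast that the path would run in two stages does not hold: along the path the bonds change in one stage.

And the sequence of O3-H3 and H9-C7? The forecast that O3-H3 would change before H9-C7 along the path has the numbers leaning in its favour: they put O3-H3 ahead, though not by enough on every measure for a firm call. Along the path, O3-H3 has made half of its change by 41% of the stretch of the path in which the bonds change. For the carbon-hydrogen bond, H9-C7 has made half of its change by 58% of that stretch.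

Now look at H9 and H3 once more, at the last point we will take: the point at 95% of the stretch of the path in which the bonds change has an electronic energy at B3LYP-D3(BJ)/def2-SVP in the gas phase of 9.8 kcal/mol above the complex of the two partners, with 1.13 Å for H9-C7 (bond order 0.85), 1.02 Å for H3-N8 (0.86), 1.88 Å for H9-C9 (0.07), 1.82 Å for O3-H3 (0.05). At 95% of that stretch the path is not yet at its end: the energy there lies 8.1 kcal/mol above the minimum at the product end of the path. The calculation gives a reaction energy of 1.7 kcal/mol at B3LYP-D3(BJ)/def2-SVP in the gas phase, in electronic energy, between the minima at the two ends of the path.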